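`O=[C:8]1[O:9][C@@H:2]2[CH:6]=[CH:7][C@@:3]1(C(F)(F)F)[C:10](c1cccs1)=[CH:4]2`

A trifluoromethyl group on C3 and a thiophene ring on the neighbouring C10 are what the drawn structures place at the reacting atoms of `O=[C:8]1[O:9][C@@H:2]2[CH:6]=[CH:7][C@@:3]1(C(F)(F)F)[C:10](c1cccs1)=[CH:4]2>>O=[C:8]=[O:9].FC(F)(F)[c:3]1[cH:7][cH:6][cH:2][cH:4][c:10]1-c1cccs1`. The step drawn here, read from left to right, is a retro-Diels-Alder loss of carbon dioxide from the bicyclic adduct of a 2-pyrone and an alkyne.

What is the starting molecule? It is a bicyclic lactone with two bridgehead atoms, C2 and C3, joined by three bridges of two atoms each. One bridge is the lactone unit of O9 and C8, with C8 carrying the carbonyl oxygen. Another is C6 and C7, joined by a double bond. The remaining bridge is C4 and C10, also joined by a double bond. Any two of the three bridges make a six-membered ring with the bridgeheads.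

What does each atom carry? C2 bears one hydrogen and is bonded to O9, C4 and C6. C3 bears no hydrogen: its four bonds go to C7, C8, C10 and the carbon of the trifluoromethyl group. C4, C6 and C7 each carry one hydrogen. C10 carries the thiophene ring, joined through the ring carbon next to sulfur.

Which bonds break? Two bonds break, C3-C8 and C2-O9. These are the two links of the lactone bridge to the bridgeheads. C8 and O9 leave with the carbonyl oxygen as carbon dioxide, in which O9-C8 rises to a double bond. No bond forms in this step: every other change is a change of order.

What becomes of the six carbons that stay? C2, C3, C4, C6, C7 and C10 remain joined in one ring, and in the product it is a benzene ring. C3-C7, C3-C10, C6-C2 and C2-C4 gain double-bond character there. C7-C6 and C10-C4 are double bonds in the adduct and benzene ring bonds in the product. The trifluoromethyl group on C3 and the thiophene ring on C10 now stand on adjacent carbons of that ring, and C2 keeps its hydrogen as a ring hydrogen.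

Both barriers count from the reactant at its lowest located minimum, at B3LYP-D3(BJ)/def2-SVP, with geometries and harmonic frequencies of that level, as an ideal gas at 298.15 K and 1 atm; in this class one molecule passes through the saddle point.

The Gibbs free energy of activation is the electronic barrier plus the changes in zero-point energy and thermal enthalpy, plus the entropy term, which is minus the temperature times the change in entropy.

This reaction's barrier: 13.7 kcal/mol in electronic energy, 11.9 kcal/mol in free energy; the correction is -1.8 kcal/mol.

By itself the entropy term is -0.3 kcal/mol: on one molecule's way to the saddle point, translation and nearly all rotation stay as they were.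

Four in five of 163 counted reactions of the class show a correction from -2.2 kcal/mol to -1.5 kcal/mol, median -1.9 kcal/mol; here it lies inside that range.

Among these reactions a correction of -1.9 kcal/mol brought the electronic barrier to the one in free energy, within a margin of 0.4 kcal/mol, in at least four cases in five.

For this reaction the median correction gives 11.8 kcal/mol, the computed barrier 11.9 kcal/mol: a gap of 0.1 kcal/mol, inside the margin.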